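The case starts from two small molecules, `CCC(C)=[N+]=[N-]` and `C=C[N+](=O)[O-]`. In `CC[C:3](C)=[N+:2]=[N-:1]`, the terminal nitrogen N1 is joined to N2, and N2 is joined to C3, a carbon that carries one methyl group and one ethyl group. In `O=[N+]([O-])[CH:5]=[CH2:9]`, the double bond runs between C5, which bears the nitro group, and C9, a methylene end. Two bonds form on every path, and a five-membered ring with two adjacent nitrogens closes. C5-C9 and C3-N2 each drop to a single bond.

The fork lies in which alkene carbon goes to which end of the dipole, and in the relative configuration of the ring. Path 1 gives `CC[C@@:3]1(C)[CH2:9][C@@H:5]([N+](=O)[O-])[N:1]=[N:2]1`, with C3-C9 and N1-C5 as the new bonds. Path 3 gives `CC[C@@:3]1(C)[N:2]=[N:1][CH2:9][C@@H:5]1[N+](=O)[O-]`, with C3-C5 and N1-C9 as the new bonds, and there the nitro-bearing carbon stands directly beside the quaternary ring carbon C3. Path 2 gives `CC[C@@]1(C)C[C@H]([N+](=O)[O-])N=N1`, with the new bonds of path 1 and a different relative configuration. Path 4 gives `CC[C@]1(C)N=NC[C@@H]1[N+](=O)[O-]`, with the new bonds of path 3 and a different relative configuration.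

From the structures alone, the forecaster reasoned that C3 with its two alkyl groups would be the nucleophilic end of the dipole. It reasoned that the nitro group would drain the alkene and make the unsubstituted C9 the most electrophilic carbon. The forecaster expected that joining C3 to C9 would suit both partners and would keep the quaternary carbon away from the substituted alkene carbon. The forecaster expected that paths 1 and 2 would have the lowest barriers. Joining C3 to C5 should mismatch both partners and press the alkyl groups against the nitro group, and paths 3 and 4 should both be distinctly higher. The forecaster thought that the nitro group would sit cis to methyl on path 2 and cis to ethyl on path 1, and that path 2 should be marginally easier. The forecaster argued that the same distinction should matter more beside the quaternary carbon, with the nitro group cis to methyl on path 3 and cis to ethyl on path 4. The forecaster expected that path 4 would have the highest barrier of all.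

What follows is electronic energy at ωB97M-V/def2-TZVP on geometries from B3LYP-D3(BJ)/def2-SVP in the gas phase wherever nothing else is named, with each barrier counted from the separated molecules. The blind forecast that the barriers would rise in the order path 2, path 1, path 3 and path 4 holds as far as the calculation tells them apart: in rising order of the barrier in electronic energy above the separated molecules at ωB97M-V/def2-TZVP//B3LYP-D3(BJ)/def2-SVP in the gas phase: path 2, 1.8 kcal/mol, and path 1, 1.9 kcal/mol, about the same; path 3, 3.1 kcal/mol, and path 4, 3.3 kcal/mol, about the same.

Path 2 and path 1 lie too close to name a winner. In the calculation, the barrier in electronic energy above the separated molecules at ωB97M-V/def2-TZVP//B3LYP-D3(BJ)/def2-SVP in the gas phase of path 2 and that of path 1 lie 0.1 kcal/mol apart, which counts as about the same. Across the change of connectivity, the barrier in electronic energy above the separated molecules at ωB97M-V/def2-TZVP//B3LYP-D3(BJ)/def2-SVP in the gas phase of path 3 lies 1.3 kcal/mol above that of path 2. Likewise, the barrier in electronic energy above the separated molecules at ωB97M-V/def2-TZVP//B3LYP-D3(BJ)/def2-SVP in the gas phase of path 4 lies 1.5 kcal/mol above that of path 2. The whole series spans a range of 1.5 kcal/mol between the lowest and the highest value of the barrier in electronic energy above the separated molecules at ωB97M-V/def2-TZVP//B3LYP-D3(BJ)/def2-SVP in the gas phase in the series.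

Each path also carries a second barrier figure. Path 1 has a -1.8 kcal/mol barrier in electronic energy above the separated molecules at B3LYP-D3(BJ)/def2-SVP in the gas phase on path 1. Path 3 has a -1.1 kcal/mol barrier in electronic energy above the separated molecules at B3LYP-D3(BJ)/def2-SVP in the gas phase on path 3. Path 2 has a -1.8 kcal/mol barrier in electronic energy above the separated molecules at B3LYP-D3(BJ)/def2-SVP in the gas phase on path 2. Path 4 has a -1.0 kcal/mol barrier in electronic energy above the separated molecules at B3LYP-D3(BJ)/def2-SVP in the gas phase on path 4.

Now the ring products. In rising order of the reaction energy in electronic energy between the separate, relaxed molecules of the two sides at ωB97M-V/def2-TZVP//B3LYP-D3(BJ)/def2-SVP in the gas phase: path 3, -45.1 kcal/mol; path 4, -44.0 kcal/mol, and path 2, -43.3 kcal/mol, and path 1, -43.0 kcal/mol, about the same.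

What remains is the structure of the four saddle points. The bond orders are of Wiberg's kind, in the IAO basis, at B3LYP-D3(BJ)/def2-SVP. At each of them the reacting atoms form a ring of five atoms. The transition state is early in all four paths. For the bonds of path 1, C3-C9 has covered 36% of the way to its product bond order at the transition state of path 1, while N1-C5 has covered 18% of the way to its product bond order. At the transition state of path 1, C3-C9 is further along than N1-C5. Path 3 carries the other connectivity. Here C3-C5 has covered 29% of the way to its product bond order at the transition state of path 3, and N1-C9 has covered 37% of the way to its product bond order. Path 2 returns to the new bonds of path 1. There C3-C9 has covered 36% of the way to its product bond order at the transition state of path 2, and N1-C5 has covered 18% of the way to its product bond order. At the transition state of path 2, N1-C5 is less advanced than C3-C9. Path 4 returns to the new bonds of path 3. In this case C3-C5 has covered 29% of the way to its product bond order at the transition state of path 4, and N1-C9 has covered 37% of the way to its product bond order.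

How evenly do the two new bonds form on each path? In rising order of the synchronicity at the transition state: path 1, 0.66, and path 2, 0.66, about the same; path 4, 0.87, and path 3, 0.88, about the same.

The two forming bonds can also be read as one mean for each path. On average the two forming bonds stand at 27% of their change in bond order at the transition state of path 1, and on average the two forming bonds stand at 33% of their change in bond order at the transition state of path 3. On average the two forming bonds stand at 27% of their change in bond order at the transition state of path 2, and on average the two forming bonds stand at 33% of their change in bond order at the transition state of path 4.

Does the barrier go with this mean share of the change in bond order?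

Among the four paths, in every pair that differs in both, the lower barrier in electronic energy above the separated molecules at ωB97M-V/def2-TZVP//B3LYP-D3(BJ)/def2-SVP in the gas phase goes with the smaller mean share of their change in bond order that the two forming bonds have made at the transition state.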